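I start with the drawing: `CS[C:8](=[S:5])[O:7][c:3]1cccc(OC(C)C)c1>>CS[C:8]([S:5][c:3]1cccc(OC(C)C)c1)=[O:7]`. On the left, C3 is a carbon of a six-membered aromatic ring, and it carries O7. O7 links the ring to C8. C8 holds S5 as a double-bonded sulfur and also carries a methylthio group. The ring has an isopropoxy group meta to C3. On the right, C3 carries S5 and C8 holds O7 as its double-bonded partner. The methylthio group stays on C8, and the isopropoxy group stays on the ring.

So I can write the changes down from the drawing alone. C3-S5 forms. C3-O7 breaks. O7-C8 rises to a double bond. C8-S5 drops to a single bond.

The step drawn here, read from left to right, is a 1,3 shift of an aryl group from oxygen to sulfur in O-aryl thiono compounds.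

Now my questions. How high is the saddle point between these two ends? What exactly do I mean by "the barrier"? How far does that number move when I change the kind of energy? How far does it move when I change the level of theory, with the geometries held? Where does the step end up?

I fix my terms before I quote anything: the setting, unless another is named: electronic energy, ωB97M-V/def2-TZVP//B3LYP-D3(BJ)/def2-SVP, the gas phase, with a barrier measured from the reactant at its lowest located minimum.

On that footing, the calculation finds a barrier of 42.5 kcal/mol at ωB97M-V/def2-TZVP//B3LYP-D3(BJ)/def2-SVP in the gas phase, in electronic energy, above the reactant at its lowest located minimum. That is my starting number.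

I take the kinds of energy in turn. Adding zero-point energy, I arrive at a barrier of 40.6 kcal/mol at ωB97M-V/def2-TZVP//B3LYP-D3(BJ)/def2-SVP in the gas phase, in electronic energy with zero-point energy, above the reactant at its lowest located minimum. Enthalpy comes next, with a barrier of 40.6 kcal/mol at ωB97M-V/def2-TZVP//B3LYP-D3(BJ)/def2-SVP in the gas phase, in enthalpy, above the reactant at its lowest located minimum. Then I go to free energy, and the harmonic treatment has a barrier of 41.2 kcal/mol at ωB97M-V/def2-TZVP//B3LYP-D3(BJ)/def2-SVP in the gas phase, in free energy (harmonic, 1 atm), above the reactant at its lowest located minimum. The low modes are my next concern, and their treatment after Grimme yields a barrier of 40.7 kcal/mol at ωB97M-V/def2-TZVP//B3LYP-D3(BJ)/def2-SVP in the gas phase, in free energy (low modes after Grimme, 1 atm), above the reactant at its lowest located minimum.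

One choice remains. The standard state is the reference concentration or pressure to which the free energy of a dissolved species is tied. Taking the harmonic treatment again, I note a barrier of 41.2 kcal/mol at ωB97M-V/def2-TZVP//B3LYP-D3(BJ)/def2-SVP in the gas phase, in free energy (harmonic, 1 M), above the reactant at its lowest located minimum. Taking the low modes after Grimme again, I note a barrier of 40.7 kcal/mol at ωB97M-V/def2-TZVP//B3LYP-D3(BJ)/def2-SVP in the gas phase, in free energy (low modes after Grimme, 1 M), above the reactant at its lowest located minimum.

Next comes the level of theory. Keeping the structures of the saddle point and of the minima on both sides as B3LYP-D3(BJ)/def2-SVP gave them, the barrier in electronic energy above the reactant at its lowest located minimum in the gas phase is 41.5 kcal/mol at B3LYP-D3(BJ)/def2-SVP, 44.6 kcal/mol at M06-2X/6-311+G(d,p), 46.3 kcal/mol at M06-2X/6-31G(d), 42.6 kcal/mol at PBE0-D3(BJ)/def2-SVP and 42.5 kcal/mol at ωB97M-V/def2-TZVP.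

I now set three of these against the level that made the geometries. I go through them in turn, and from B3LYP-D3(BJ)/def2-SVP to PBE0-D3(BJ)/def2-SVP//B3LYP-D3(BJ)/def2-SVP the barrier, counted from the reactant at its lowest located minimum, rises by 1.1 kcal/mol; both barriers are in electronic energy in the gas phase. Next, from B3LYP-D3(BJ)/def2-SVP to M06-2X/6-311+G(d,p)//B3LYP-D3(BJ)/def2-SVP the barrier, counted from the reactant at its lowest located minimum, rises by 3.1 kcal/mol; both barriers are in electronic energy in the gas phase. Third, from B3LYP-D3(BJ)/def2-SVP to M06-2X/6-31G(d)//B3LYP-D3(BJ)/def2-SVP the barrier, counted from the reactant at its lowest located minimum, rises by 4.8 kcal/mol; both barriers are in electronic energy in the gas phase.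

That leaves the far end of the path, with S5 on the ring and O7 double-bonded to C8.

The path shows a -12.5 kcal/mol reaction energy at B3LYP-D3(BJ)/def2-SVP in the gas phase, in electronic energy, between the minima at the two ends of the path.

The step has a -14.1 kcal/mol reaction energy at ωB97M-V/def2-TZVP//B3LYP-D3(BJ)/def2-SVP in the gas phase, in electronic energy, between the minima at the two ends of the path.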